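Start with what the drawing itself can vouch for. In `[BH3-:3][NH3+:7]` boron B3 carries H3 and two other hydrogens, nitrogen N7 carries H7 and two other hydrogens, and B3 is joined to N7, with a formal minus on boron and a formal plus on nitrogen. In `N#Cc1cccc([CH:4]=[O:9])c1` carbon C4 carries one hydrogen, is double-bonded to O9 and stands on a benzene ring, and that ring also bears a cyano group in the meta position. That much needs no calculation.

The step as drawn is `[BH3-:3][NH3+:7].N#Cc1cccc([CH:4]=[O:9])c1>>[BH2:3][NH2:7].N#Cc1cccc([CH2:4][OH:9])c1`. The step drawn here, read from left to right, is a transfer of two hydrogens from an amine borane to a carbonyl group.

Now read the two sides against each other. H7 leaves N7 and ends on O9, while H3 leaves B3 and ends on C4. H7-O9 and H3-C4 form as new bonds. H7-N7 and B3-H3 break. C4-O9 drops to a single bond. B3 and N7 are bonded on both sides of the arrow, and the formal charges drawn on them are gone on the right.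

A drawing of the two ends leaves three things open, and each has to be asked separately. What does the passage cost in energy? Where along the path does the transition state lie? And do these bonds change together or one after the other? The drawing settles none of the three, and each gets its number only when the path has arrived there.

The terms have to be pinned down for any of this. Barriers are counted from the complex of the two partners; unless something else is named they are given in electronic energy, in the gas phase, at B3LYP-D3(BJ)/def2-SVP. By bond order is meant the Wiberg bond order in the IAO basis.

Four distances need watching: H7 to N7 and to O9, and H3 to B3 and to C4. Which atom holds each hydrogen at a given point? Read each hydrogen's two distances side by side, with the bond orders next to them. On the climb, 25% into the stretch of the path in which the bonds change, the electronic energy at B3LYP-D3(BJ)/def2-SVP in the gas phase stands at 9.2 kcal/mol above the complex of the two partners; H7-O9 is 1.56 Å long (bond order 0.14), H3-C4 is 1.72 Å long (0.16), H7-N7 is 1.06 Å long (0.75), B3-H3 is 1.25 Å long (0.78).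

Where, then, is the top of the climb, and what does it cost? The transition state comes at 43% of the stretch of the path in which the bonds change. Judged by how far the bond changes have come, the transition state is early. For the height of the pass, the calculation has a barrier in electronic energy above the complex of the two partners at B3LYP-D3(BJ)/def2-SVP in the gas phase that comes to 12.1 kcal/mol, and beside it stands a barrier in electronic energy above the complex of the two partners at ωB97M-V/def2-TZVP//B3LYP-D3(BJ)/def2-SVP in the gas phase that comes to 14.9 kcal/mol.

A sceptic wants that position split up bond by bond. How do the four compare at the transition state, taken pair by pair? B3-H3 is further along than H7-O9 at the transition state, and B3-H3 is further along than H7-N7 at the transition state. At the transition state, B3-H3 and H3-C4 are about equally far along, and H7-O9 and H7-N7 are about equally far along at the transition state.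

That covers one moment of the path. The question of sequence needs the whole stretch: at what point does each bond reach the middle of its change? B3-H3 reaches half of its change at 44% of the stretch of the path in which the bonds change, and H3-C4 reaches half of its change at 46% of that stretch. H7-O9 reaches half of its change at 49% of that stretch, and H7-N7 reaches half of its change at 50% of that stretch. How many stages does that make? Along the path the bonds change in one stage.

The same four distances deserve one more check on the other side of the transition state, where the energy has to be read again. 77% into the stretch of the path in which the bonds change, the electronic energy at B3LYP-D3(BJ)/def2-SVP in the gas phase stands at 5.0 kcal/mol below the complex of the two partners; H7-O9 is 0.98 Å long (bond order 0.75), H3-C4 is 1.12 Å long (0.82), H7-N7 is 1.68 Å long (0.13), B3-H3 is 1.76 Å long (0.11). The point at 77% of that stretch is not the path's end: its energy stands 8.8 kcal/mol above the minimum at the product end of the path. The calculation gives a reaction energy in electronic energy between the minima at the two ends of the path at B3LYP-D3(BJ)/def2-SVP in the gas phase that comes to -13.8 kcal/mol.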